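`[C-:1]#[O+:4].C=[C:2]=[CH:8]C[C:9](C)=[CH2:5]`

The question is how high the barrier lies, how long the forming bonds are and what the transition state looks like when carbon monoxide joins an allene and an alkene on one chain in a single step. The forecaster reasoned that the lone-pair carbon of carbon monoxide would be the nucleophilic terminus and that the central allene carbon C2 would be the most electrophilic site of the chain. The C1-C2 contact should therefore be the most advanced bond at the transition state. The forecaster expected the attack of C1 on C5 to lag behind that contact and to wait on a redistribution of the electron pair of the alkene. The forecaster thought the energy would go into closing a three-membered ring, bending the allene and pyramidalizing the reacting carbons. It reasoned that no metal would be there to stage the insertion. The forecaster judged that the transition state would be central, with every bond partly formed and none complete.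

The structures as drawn come next. C2 is the central carbon of the allene, double-bonded to a terminal methylene carbon and to C8, while C9 carries a methyl group and C5 is the terminal methylene of the alkene. One methylene carbon links C8 to C9 on the chain. The product has a five-membered ring bearing the ketone, fused to a three-membered ring, and an exocyclic methylene group. The new bonds are C1-C2, C5-C1 and C9-C8, so C1 ends up bound to two carbons of the chain besides its oxygen.

Partner A is `[C-:1]#[O+:4]`, which bears C1 and O4, and partner B is `C=[C:2]=[CH:8]C[C:9](=[CH2:5])C`, which bears C2, C5, C8 and C9. For the energies that enter from here on, barriers are counted from the complex of the two partners; unless something else is named they are given in electronic energy, in the gas phase, at ωB97M-V/def2-TZVP//B3LYP-D3(BJ)/def2-SVP. The closure of both rings goes with a reaction energy in electronic energy between the minima at the two ends of the path at ωB97M-V/def2-TZVP//B3LYP-D3(BJ)/def2-SVP in the gas phase that comes to -32.9 kcal/mol. The frontier orbitals of the two partners come next, with the HOMO of partner B at -6.7 eV at B3LYP-D3(BJ)/def2-SVP and the LUMO of partner A at -0.8 eV at B3LYP-D3(BJ)/def2-SVP. Of the two possible pairings, the gap from the HOMO of partner B to the LUMO of partner A at B3LYP-D3(BJ)/def2-SVP, 5.9 eV, is smaller than the gap from the HOMO of partner A to the LUMO of partner B at B3LYP-D3(BJ)/def2-SVP, 10.3 eV. Each partner pays for its new shape at the saddle point, and here the electronic distortion energy of partner B at B3LYP-D3(BJ)/def2-SVP in the gas phase, 28.4 kcal/mol, is larger than that of partner A, 1.0 kcal/mol. Their contact enters as well: the 1.0 kcal/mol of electronic energy to distort partner A, the 28.4 kcal/mol of electronic energy to distort partner B and the electronic interaction energy of -2.7 kcal/mol between them add up to the barrier of 26.7 kcal/mol in electronic energy above the separated molecules at B3LYP-D3(BJ)/def2-SVP in the gas phase. The same saddle point, counted from the encounter of the partners, carries a 29.3 kcal/mol barrier in electronic energy above the complex of the two partners at B3LYP-D3(BJ)/def2-SVP in the gas phase. One caution: in a basis of this size each partner borrows the other's basis functions once the two are close, which lowers the complex and the transition state by a few kcal/mol against the separated molecules (basis-set superposition). Two further treatments of the same geometries come next. The first of them gives a 36.7 kcal/mol barrier in electronic energy above the complex of the two partners at M06-2X/def2-TZVP//B3LYP-D3(BJ)/def2-SVP in the gas phase. The second gives a 38.2 kcal/mol barrier in electronic energy above the complex of the two partners at ωB97M-V/def2-TZVP//B3LYP-D3(BJ)/def2-SVP in the gas phase. The blind forecast of 42.0 kcal/mol for the barrier in electronic energy above the complex of the two partners at ωB97M-V/def2-TZVP//B3LYP-D3(BJ)/def2-SVP in the gas phase lies 3.8 kcal/mol over the calculated value.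

Along the path the bonds change in one stage. Now the geometry of the saddle point, a structure with a single imaginary frequency of 489i cm-1. The motion in that mode is spread over the new bonds: C1-C2 makes up 65% of the stretching of the three forming bonds in the imaginary mode, C5-C1 makes up 29% of the stretching of the three forming bonds in the imaginary mode and C9-C8 makes up 6% of the stretching of the three forming bonds in the imaginary mode. The yardstick for the distances comes from the finished bonds: a C1-C2 distance of 1.51 Å at the product end of the path, a C5-C1 distance of 1.53 Å and a C9-C8 distance of 1.53 Å. The optimised structure has a C1-C2 distance of 1.91 Å at the transition state. The forecast of 1.95 Å for C1-C2 is 0.04 Å longer than the calculated value and counts as a hit. The bond to the methylene end comes with a C5-C1 distance of 2.16 Å. The forecast of 2.25 Å for C5-C1 is 0.09 Å longer than the calculated value and counts as a hit. The remaining new bond shows a C9-C8 distance of 2.24 Å.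

For the electronic side of the matter, the bond orders are of Wiberg's kind, in the IAO basis and the charges are IAO charges, at B3LYP-D3(BJ)/def2-SVP. The new bonds stand with C1-C2 with a bond order of 0.47 at the transition state, C5-C1 with a bond order of 0.32 and C9-C8 with a bond order of 0.20. The bonds that give up order show C1-O4 with a bond order of 2.19, C9-C5 with a bond order of 1.56 and C8-C2 with a bond order of 1.45. C1-C2 stands at 48% of its change in bond order, C5-C1 stands at 33% of its change in bond order and C9-C8 stands at 22% of its change in bond order. On average the three forming bonds stand at 34% of their change in bond order. The blind forecast that the transition state would be central does not hold: the saddle point is early.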